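`[CH2:1]=[S+:9][O-:8].C[C:6](C)=[CH:4]C(F)(F)F`

Five reacting atoms make one ring: C1, S9 and O8 from one partner, C4 and C6 from the other. I write the step down: `[CH2:1]=[S+:9][O-:8].C[C:6](C)=[CH:4]C(F)(F)F>>C[C:6]1(C)[O:8][S:9][CH2:1][C@@H:4]1C(F)(F)F`. The step drawn here, read from left to right, is a 1,3-dipolar cycloaddition of a sulfine (a thiocarbonyl oxide) to an alkene. I start on the left. In `[CH2:1]=[S+:9][O-:8]`, a methylene end sits on sulfur, and sulfur carries oxygen. Sulfur has a formal positive charge and oxygen a formal negative one. In `C[C:6](C)=[CH:4]C(F)(F)F`, C4 bears the trifluoromethyl group and C6 bears two methyl groups. Two bonds form: C1-C4 and O8-C6. C1-S9 drops to a single bond. C4-C6 drops to a single bond. The transition state is endo.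

Now I need the barrier of this saddle point. Which kind of energy do I quote? From which zero do I count? I fix my convention: energies are given in electronic energy at ωB97M-V/def2-TZVP//B3LYP-D3(BJ)/def2-SVP in the gas phase, unless something else is named, and a barrier is counted from the separated molecules. On that footing, the calculation gives a 17.0 kcal/mol barrier in electronic energy above the separated molecules at ωB97M-V/def2-TZVP//B3LYP-D3(BJ)/def2-SVP in the gas phase.

I go through the kinds of energy in turn. Zero-point energy is the vibrational energy that a molecule keeps even in its lowest vibrational state. With that term, the saddle point stands at an 18.6 kcal/mol barrier in electronic energy with zero-point energy above the separated molecules at ωB97M-V/def2-TZVP//B3LYP-D3(BJ)/def2-SVP in the gas phase. For enthalpy, I write down a 17.8 kcal/mol barrier in enthalpy above the separated molecules at ωB97M-V/def2-TZVP//B3LYP-D3(BJ)/def2-SVP in the gas phase. Free energy comes next, and the harmonic treatment gives a 31.8 kcal/mol barrier in free energy (harmonic, 1 atm) above the separated molecules at ωB97M-V/def2-TZVP//B3LYP-D3(BJ)/def2-SVP in the gas phase. Treating the low modes after Grimme, I note a 32.0 kcal/mol barrier in free energy (low modes after Grimme, 1 atm) above the separated molecules at ωB97M-V/def2-TZVP//B3LYP-D3(BJ)/def2-SVP in the gas phase. Now I switch the standard state. The harmonic treatment then gives a 29.9 kcal/mol barrier in free energy (harmonic, 1 M) above the separated molecules at ωB97M-V/def2-TZVP//B3LYP-D3(BJ)/def2-SVP in the gas phase. With the low modes after Grimme, I note a 30.1 kcal/mol barrier in free energy (low modes after Grimme, 1 M) above the separated molecules at ωB97M-V/def2-TZVP//B3LYP-D3(BJ)/def2-SVP in the gas phase.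

Next comes the zero. I move the start of the count. In the calculation, the new start gives a 22.6 kcal/mol barrier in electronic energy above the complex of the two partners at ωB97M-V/def2-TZVP//B3LYP-D3(BJ)/def2-SVP in the gas phase. In free energy, the same start gives a 27.2 kcal/mol barrier in free energy (harmonic, 1 atm) above the complex of the two partners at ωB97M-V/def2-TZVP//B3LYP-D3(BJ)/def2-SVP in the gas phase. How far apart do the two zeros lie? Counted from the complex of the two partners the barrier in electronic energy at B3LYP-D3(BJ)/def2-SVP in the gas phase is 8.7 kcal/mol higher than counted from the separated molecules. Keep basis-set superposition in mind: with a double-zeta basis, partners that sit close use each other's basis functions, so the complex and the saddle point both come out a few kcal/mol too low relative to the separated molecules.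

Where does the step lead? It ends at `CC1(C)OSC[C@@H]1C(F)(F)F`, a five-membered ring. The step has a reaction energy of -33.0 kcal/mol in electronic energy between the minima at the two ends of the path at ωB97M-V/def2-TZVP//B3LYP-D3(BJ)/def2-SVP in the gas phase. The path shows a reaction energy of -39.5 kcal/mol in electronic energy between the minima at the two ends of the path at B3LYP-D3(BJ)/def2-SVP in the gas phase.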